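`[CH:1]#[N+:2][O-:9].O=C1CCC[CH:7]=[C:3]1Cl`

Ring of atoms where the bonds change: five of them at the saddle point, C1, N2, O9, C7 and C3, in `[CH:1]#[N+:2][O-:9].O=C1CCC[CH:7]=[C:3]1Cl>>O=C1CCC[C@@H:7]2[O:9][N:2]=[CH:1][C@:3]12Cl`. Start with the first partner, `[CH:1]#[N+:2][O-:9]`. It is a three-atom chain: C1 with its one hydrogen, triple-bonded to N2, and N2 singly bonded to O9, drawn with a formal plus on N2 and a formal minus on O9. The two ends of that chain, C1 and O9, are the atoms that take on new bonds.

The second partner, `O=C1CCC[CH:7]=[C:3]1Cl`, is a six-membered ring ketone. Going round the ring: the carbonyl carbon, three methylene groups, then C7 and C3, joined by the ring's one carbon-carbon double bond. C3 carries the chlorine and is bonded to the carbonyl carbon. C7 carries one hydrogen and is bonded to a methylene group.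

Which end of the chain goes to which alkene carbon? The product `O=C1CCC[C@@H:7]2[O:9][N:2]=[CH:1][C@:3]12Cl` settles that as drawn: C1 is bonded to C3, and O9 is bonded to C7. So C1-C3 forms and O9-C7 forms in the same step. C3-C7 drops to a single bond, and C1-N2 drops to a double bond. N2-O9 is drawn single on both sides of the arrow. The formal charges on N2 and O9 are gone from the drawn product.

The product has a new five-membered ring of O9, N2, C1, C3 and C7, and this ring shares C3-C7 with the six-membered ring of the ketone. C3 now holds the chlorine, the carbonyl carbon, C1 and C7. C7 holds O9, C3, a methylene group and its hydrogen. Both are drawn as stereocentres.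

How high is the barrier on the way to this product?

No structure was relaxed in a solvent: each number there rests on single points at the gas-phase geometries and is set against the gas phase; energies are electronic, at B3LYP-D3(BJ)/def2-SVP, the barrier counted from the complex of the two partners; 0.5 kcal/mol or less counts as about the same. For this step the calculation finds a barrier of 18.4 kcal/mol in the gas phase. In acetonitrile the conductor-like model lowers the barrier by 0.7 kcal/mol and SMD lowers it by 1.1 kcal/mol. In toluene the conductor-like model lowers the barrier by 0.4 kcal/mol and SMD lowers it by 0.3 kcal/mol: both count as about the same as in the gas phase. Acetonitrile and toluene leave the barrier about where the other does, 0.3 kcal/mol apart, both in the conductor-like model. By charge is meant the IAO charge. The labelled atoms are C1, N2 and O9 of the three-atom chain and C3 and C7 of the ring double bond; at them C1-C3 and O9-C7 form, C1-N2 drops to a double bond and C3-C7 drops to a single bond. At the transition state the labelled atoms bear 0.26 e less charge, signs aside, than at the reactant end of the path. In every 100 steps computed alike whose labelled atoms bear over 0.10 e less charge, signs aside, at the transition state, acetonitrile in the conductor-like model lowers the barrier in 31, raises it in 33 and leaves it about the same in 36: this step belongs to the 31 with the lower barrier; in SMD acetonitrile lowers this step's barrier.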